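Start with the groups on the reacting atoms in the step drawn as `C=C/[CH:5]=[N+:9](/C)[O-:6].CC(C)OC[C:3]#[CH:2]>>C=C[C@H:5]1[N:9](C)[O:6][CH:2]=[C:3]1COC(C)C`. On one side of the plus sign, C5 carries a hydrogen and a vinyl group and is double-bonded to N9. N9 bears a methyl group and O6, with a formal positive charge on N9 and a formal negative charge on O6. In the other molecule, C2 is the terminal alkyne carbon with its hydrogen, and C3 carries a methylene group that leads through an ether oxygen to an isopropyl group.

Which bonds must change? C5-C3 forms and O6-C2 forms. C5-N9 drops to a single bond, and the triple bond C3-C2 becomes a double bond. In the product, `C=C[C@@H:5]1[C:3](COC(C)C)=[CH:2][O:6][N:9]1C`, the atoms C5, N9, O6, C2 and C3 make up a ring of five, with the vinyl group on C5 and the ether side chain on C3.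

The step drawn here, read from left to right, is a 1,3-dipolar cycloaddition of a nitrone to an alkyne.

Where was the saddle point found? It and the minima on both sides were optimised at B3LYP-D3(BJ)/def2-SVP. At the saddle point the reacting atoms form a ring of five atoms. Every other level here is a single point on those geometries.

How high is the barrier of this step, and what does the change to another level do to the number? The level is B3LYP-D3(BJ)/def2-SVP in the gas phase, the energies are given in electronic energy and a barrier is counted from the separated molecules, unless something else is named.

Begin with B3LYP/6-31G(d), whose name opens like that of the geometry's level. In electronic energy in the gas phase, the change from B3LYP-D3(BJ)/def2-SVP to B3LYP/6-31G(d)//B3LYP-D3(BJ)/def2-SVP raises the barrier, counted from the separated molecules, by 9.4 kcal/mol.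

The next level carries another functional and another basis set, M06-2X/def2-TZVP. In electronic energy in the gas phase, the change from B3LYP-D3(BJ)/def2-SVP to M06-2X/def2-TZVP//B3LYP-D3(BJ)/def2-SVP raises the barrier, counted from the separated molecules, by 5.8 kcal/mol.

Then comes ωB97X-D/def2-TZVP, with that basis set and a functional of its own. In electronic energy in the gas phase, the change from B3LYP-D3(BJ)/def2-SVP to ωB97X-D/def2-TZVP//B3LYP-D3(BJ)/def2-SVP raises the barrier, counted from the separated molecules, by 7.1 kcal/mol.

What, then, are the barriers themselves? The barrier in electronic energy above the separated molecules in the gas phase, always with the saddle point and the minima on both sides as optimised at B3LYP-D3(BJ)/def2-SVP, comes to 7.7 kcal/mol at B3LYP-D3(BJ)/def2-SVP, 17.1 kcal/mol at B3LYP/6-31G(d), 13.5 kcal/mol at M06-2X/def2-TZVP and 14.8 kcal/mol at ωB97X-D/def2-TZVP.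

How much energy lies between the two sides of the step? For the optimised structures the calculation has a -45.2 kcal/mol reaction energy at B3LYP-D3(BJ)/def2-SVP in the gas phase, in electronic energy, between the separate, relaxed molecules of the two sides. The single point that opened the shifts brings a -38.6 kcal/mol reaction energy at B3LYP/6-31G(d)//B3LYP-D3(BJ)/def2-SVP in the gas phase, in electronic energy, between the separate, relaxed molecules of the two sides. The next single point yields a -43.4 kcal/mol reaction energy at M06-2X/def2-TZVP//B3LYP-D3(BJ)/def2-SVP in the gas phase, in electronic energy, between the separate, relaxed molecules of the two sides. The last one comes out with a -44.4 kcal/mol reaction energy at ωB97X-D/def2-TZVP//B3LYP-D3(BJ)/def2-SVP in the gas phase, in electronic energy, between the separate, relaxed molecules of the two sides.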